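`C=C/[CH:7]=[N+:8](/C)[CH2-:2].CS[C:9]#[CH:1]>>C=C[C@@H:7]1[N:8](C)[CH2:2][CH:1]=[C:9]1SC` and `C=C/[CH:7]=[N+:8](/C)[CH2-:2].CO[C:9]#[CH:1]>>C=C[C@@H:7]1[N:8](C)[CH2:2][CH:1]=[C:9]1OC`

The two reactions shown share their class: either one, taken from left to right as drawn, is a 1,3-dipolar cycloaddition of an azomethine ylide to an alkyne.

The methylthio member and the methoxy member share the azomethine ylide on the left-hand side: C7 carries a vinyl group and is double-bonded to N8, N8 carries a methyl group and a formal positive charge, and C2, a methylene end bonded to N8, carries a formal negative charge. Beside it stands an alkyne with a C9-C1 triple bond. C1 bears a hydrogen atom, and C9 bears the one group that differs: a methylthio group in the methylthio member, a methoxy group in the methoxy member. The right-hand side of each reaction is a single neutral molecule with a five-membered ring of C7, N8, C2, C1 and C9. Two new bonds stand in that ring, C7-C9 and C2-C1, in both members alike. C7-N8 drops to a single bond, and C9-C1 is a double bond on the right-hand side. The formal charges on N8 and C2 are gone. The varied group stands on C9 on both sides of each reaction, directly on an atom whose bonds change; on the right-hand side, C7 and C1 are the ring neighbours of that atom.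

Either member's reaction energy is a difference between the separate, relaxed molecules of the two sides: right-hand side less left-hand side; lower means more negative or less positive, and a lower member is named only where the two differ by more than 1.0 kcal/mol; the four reaction energies are electronic energies, computed for the gas phase; the structures of reactants and products were optimised once, at B3LYP-D3(BJ)/def2-SVP, and both levels use them.

Taken at B3LYP-D3(BJ)/def2-SVP, the reaction energy is -80.3 kcal/mol in the methylthio member's case and -87.3 kcal/mol in the methoxy member's: a difference of 7.0 kcal/mol, and the methoxy member lies lower.

For the reaction energy at B3LYP-D3(BJ)/def2-TZVP the calculation returns -72.7 kcal/mol for the methylthio member and -79.6 kcal/mol for the methoxy member, so that the methoxy member lies 6.9 kcal/mol lower.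

Run the methoxy member's reaction forwards and the methylthio member's backwards, on paper: the energy of that exchange is the methoxy member's reaction energy less the methylthio member's.

The step from B3LYP-D3(BJ)/def2-SVP to B3LYP-D3(BJ)/def2-TZVP changes the reaction energy of the methylthio member by +7.6 kcal/mol and that of the methoxy member by +7.7 kcal/mol; that takes the difference from -7.0 kcal/mol to -6.9 kcal/mol: a change of 0.1 kcal/mol.

Within the class (545 counted pairs from 374 reactions), a pair's difference changes by a median of 0.5 kcal/mol, against 7.3 kcal/mol for a reaction energy alone, both as sizes; in eight pairs out of ten the change is 0.9 kcal/mol or less; for the 468 pairs that can be ranked at B3LYP-D3(BJ)/def2-SVP, the ranking at B3LYP-D3(BJ)/def2-TZVP is the same in 448, reversed in none and too close to call in 20; this pair is part of that count.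

On a further pair from this class, take the difference as it stands at B3LYP-D3(BJ)/def2-SVP and use that value at B3LYP-D3(BJ)/def2-TZVP: eight pairs out of ten stay within 0.9 kcal/mol; the lower member stays the lower in 448 of 468 pairs that can be ranked; single reaction energies are shifted at least twice as much, 7.3 kcal/mol against 0.5 kcal/mol in the median; the 0.9 kcal/mol reflects how the differences scatter, not how accurate either level is.

Held against that rule, this pair's difference changes by 0.1 kcal/mol, within the rule's 0.9 kcal/mol; the methoxy member stays the lower member, at B3LYP-D3(BJ)/def2-SVP and at B3LYP-D3(BJ)/def2-TZVP.

How often such an estimate holds was counted on some computed cases of the class; for further cases it may hold less often.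

The reaction energies are better taken from ωB97M-V/def2-TZVP, which on the same geometries gives -84.7 kcal/mol for the methylthio member and -92.5 kcal/mol for the methoxy member.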